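What does the barrier of this step come to in two kinds of calculation, and what do I allow for on a next step of its class?

Let us start with what the drawing shows at the atoms that react: `C[C:8]1(C)[C:5](=O)[O:2][C@H:4]1c1cccc(C(F)(F)F)c1>>C[C:8](C)=[CH:4]c1cccc(C(F)(F)F)c1.O=[C:5]=[O:2]`. As drawn, from left to right, this step is a loss of carbon dioxide from a beta-lactone ([2+2] cycloreversion to an alkene).

Walk round the ring of the reactant. It has four atoms, C8, C5, O2 and C4, and C4 closes back onto C8. C8 is a quaternary carbon: besides its two ring bonds it bears two methyl groups. C5 is the carbonyl carbon of the ester group, with a doubly bonded oxygen outside the ring and O2 as its singly bonded neighbour inside it. O2 is the ring oxygen, joined to C5 and to C4. C4 bears one hydrogen and an aryl ring, and it is the stereocentre of the molecule as drawn. That aryl ring is a benzene ring with a trifluoromethyl group meta to C4.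

Now to the bonds that change. Two bonds break, and they share no atom: C8-C5 breaks, and C4-O2 breaks. The other two ring bonds change their order: C8-C4 rises to a double bond, and O2-C5 rises to a double bond.

The four-membered ring is gone from the products. New is the alkene `C[C:8](C)=[CH:4]c1cccc(C(F)(F)F)c1`, whose C8 carries the two methyl groups and whose C4 carries the hydrogen and the aryl ring, and new is carbon dioxide, `O=[C:5]=[O:2]`, in which C5 holds two double bonds to oxygen. The stereocentre at C4 is gone in the alkene.

Geometries from B3LYP-D3(BJ)/def2-SVP; on them electronic energies in the gas phase, barriers from the reactant at its lowest located minimum. This step's barrier reads 38.4 kcal/mol at B3LYP-D3(BJ)/def2-SVP and 45.0 kcal/mol at ωB97M-V/def2-TZVP, a move by +6.6 kcal/mol. Over 166 steps of the class, computed alike, that change has a median of +6.4 kcal/mol; its middle eight tenths run from +4.3 kcal/mol to +8.0 kcal/mol: this step lies inside that span. A next step of this class computed alike: its barrier at B3LYP-D3(BJ)/def2-SVP plus the class's median, give or take 2.1 kcal/mol, is what to expect at ωB97M-V/def2-TZVP: it held in eight of ten or more of these steps. This step's own sum, 44.8 kcal/mol, misses its barrier at ωB97M-V/def2-TZVP by 0.2 kcal/mol: within the allowance.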